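On seeing the two structures, the forecaster thought of an insertion that should pass through a tight cycle of the reacting atoms. What are the two molecules? In the naming used from here on, partner A is `O=[CH:7][NH:4]O`, which bears N4 and C7, and partner B is `[H]/[N:6]=[CH:1]\C`, which bears C1 and N6. As drawn, the whole change is `[H]/[N:6]=[CH:1]\C.O=[CH:7][NH:4]O>>C[C@@H:1]([NH:6][NH:4]O)[CH:7]=O`. C1-C7 forms, N6-N4 forms, N4-C7 breaks, and the four atoms C1, C7, N4 and N6 make up the ring of the transition state.

The forecaster reasoned that the orbitals of the breaking bond and of the double bond would overlap poorly in such a ring. It reasoned that the polarity of the partners would help somewhat (probably a mistake, since joining carbon to carbon and nitrogen to nitrogen pairs ends of like polarity), and that the conjugation of the amide-type bond would have to be given up at a cost. The barrier was therefore expected to be that of a four-centre exchange with little stabilisation of charge. The forecaster argued that carbon-carbon bonding should drive the step, and that it should come ahead of the full cleavage of the amide-type bond. The forecaster thought that the nitrogen-nitrogen contact should be the shorter of the two new ones, since it judged nitrogen the smaller atom. It reasoned that the lone pair on N4 would be pushed toward N6 as the old bond stretched. With all changes pictured at about their midpoint, the transition state was expected to lie centrally between the complex and the product.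

What has to be known before anything else? Whether the stationary point is a true saddle: the optimised structure has a single imaginary frequency of 730i cm-1. Which motion does that mode carry? Of the stretching of the three forming and breaking bonds in the imaginary mode, C1-C7 makes up 56%, and of the stretching of the three forming and breaking bonds in the imaginary mode, N6-N4 makes up 37%.

How close have the two carbon atoms come? The saddle point shows a C1-C7 distance of 1.82 Å at the transition state. The forecast of 2.05 Å for C1-C7 came out 0.23 Å too long. And the two nitrogen atoms? Between them the calculation finds an N6-N4 distance of 1.99 Å. On this second contact, the forecast of 1.90 Å for N6-N4 came out 0.09 Å too short, which counts as a hit. But the guess that N6-N4 would be the shorter of the new contacts does not hold. The old bond needs two numbers to be judged: the path starts with an N4-C7 distance of 1.36 Å at the reactant end of the path, and the saddle point has an N4-C7 distance of 1.56 Å at the transition state.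

Lengths alone do not tell how much bonding is there, and a measure has to be fixed: the charges are IAO charges and the bond orders are of Wiberg's kind, in the IAO basis, at B3LYP-D3(BJ)/def2-SVP. By that measure C1-C7 stands at 58% of its change in bond order at the transition state, while N6-N4 stands at 40% of its change in bond order. For the bond that is given up, N4-C7 stands at 35% of its change in bond order. Where on the way does that place the saddle point? On average the three forming and breaking bonds stand at 44% of their change in bond order. As to its position, the blind forecast that the transition state would be central holds: this is a central transition state.

How high is it? A convention comes before any energy: unless something else is named, an energy here is an electronic energy at ωB97M-V/def2-TZVP on geometries from B3LYP-D3(BJ)/def2-SVP in the gas phase, and a barrier is counted from the complex of the two partners. What does it cost to bend each molecule into shape? The 36.6 kcal/mol of electronic energy to distort partner A, the 16.6 kcal/mol of electronic energy to distort partner B and the electronic interaction energy of 9.5 kcal/mol between them add up to the barrier of 62.7 kcal/mol in electronic energy above the separated molecules at B3LYP-D3(BJ)/def2-SVP in the gas phase. From the product side one more number is needed, and the path ends with a reaction energy of 14.7 kcal/mol in electronic energy between the minima at the two ends of the path at ωB97M-V/def2-TZVP//B3LYP-D3(BJ)/def2-SVP in the gas phase. The climb itself comes out as a barrier in electronic energy above the complex of the two partners at ωB97M-V/def2-TZVP//B3LYP-D3(BJ)/def2-SVP in the gas phase that comes to 76.8 kcal/mol. The blind forecast of 42.0 kcal/mol for the barrier in electronic energy above the complex of the two partners at ωB97M-V/def2-TZVP//B3LYP-D3(BJ)/def2-SVP in the gas phase came out 34.8 kcal/mol too low.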